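`c1ccc([C:7]#[N+:1][S-:6])cc1.CC/[CH:2]=[CH:8]/C`

Two new bonds have to be made, C7-C2 and S6-C8. No pair of atoms comes apart outright: C2-C8 drops to a single bond, and C7-N1 goes from the triple bond on the left of the drawing to the double bond on the right.

The reaction as drawn is `c1ccc([C:7]#[N+:1][S-:6])cc1.CC/[CH:2]=[CH:8]/C>>CC[C@H:2]1[C:7](c2ccccc2)=[N:1][S:6][C@@H:8]1C`.

The step drawn here, read from left to right, is a 1,3-dipolar cycloaddition of a nitrile sulfide to an alkene.

Read the left side atom by atom. In the nitrile sulfide the chain runs from the phenyl ring to C7, on to N1 and out to S6, with a formal plus charge on N1 and a formal minus charge on S6. In the alkene, C2 carries the ethyl group and C8 the methyl group, and each of these two carbons holds one hydrogen. So C7 meets the carbon with the ethyl group, and S6 meets the carbon with the methyl group.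

The drawn product has a ring of five members: three carbons, one nitrogen and one sulfur. Its formal charges are gone. On the right of the drawing, C7 holds the phenyl ring and a double bond to N1, and N1 is bonded to S6. C2 has gained C7 as a neighbour, and C8 has gained S6. The phenyl ring, the ethyl group and the methyl group stay as they are drawn.

To follow the path, energies and bond orders need a footing. The level is B3LYP-D3(BJ)/def2-SVP in the gas phase, the energies are given in electronic energy and a barrier is counted from the complex of the two partners, unless something else is named. The charges are IAO charges and the bond orders are of Wiberg's kind, in the IAO basis. The atoms to look at are C7 and C2, and S6 and C8: the point at 1% of the stretch of the path in which the bonds change has an electronic energy at B3LYP-D3(BJ)/def2-SVP in the gas phase of 7.8 kcal/mol above the complex of the two partners, with 2.67 Å for C7-C2 (bond order 0.05), 3.06 Å for S6-C8 (0.05).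

Where does the transition state lie? 35% of the stretch of the path in which the bonds change lies before the transition state. Judged by how far the bond changes have come at the transition state, 27% on average (under 40% early, over 60% late), the transition state is early; the per cent of the stretch says where it lies on the way, which is another measure.

How high does the transition state stand? The climb comes out as a barrier of 13.5 kcal/mol in electronic energy above the complex of the two partners at B3LYP-D3(BJ)/def2-SVP in the gas phase. Beside it stands a barrier of 17.0 kcal/mol in electronic energy above the complex of the two partners at ωB97M-V/def2-TZVP//B3LYP-D3(BJ)/def2-SVP in the gas phase. The path runs in one stage.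

How long are C7-C2 and S6-C8 near the close of that stretch? The point at 99% of the stretch of the path in which the bonds change has an electronic energy at B3LYP-D3(BJ)/def2-SVP in the gas phase of 26.1 kcal/mol below the complex of the two partners, with 1.57 Å for C7-C2 (bond order 0.95), 2.11 Å for S6-C8 (0.86).

The path goes on beyond the point at 99% of that stretch: the energy there is still 10.5 kcal/mol above the minimum at the product end of the path. The calculation finds a reaction energy of -36.6 kcal/mol in electronic energy between the minima at the two ends of the path at B3LYP-D3(BJ)/def2-SVP in the gas phase. On the same geometries the more reliable ωB97M-V/def2-TZVP gives this step a reaction energy of -46.0 kcal/mol.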